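Look at the two drawn structures with me. In `C/[N+:1]([CH2-:9])=[CH:2]/C#N` the positively charged N1 carries a methyl group and sits between two carbons: C9, a methylene end with the formal negative charge, and C2, which bears a cyano group. In `CN(C)[CH:8]=[CH2:6]` a dimethylamino group stands on C8, and C6 is the bare methylene end of the double bond. What has to happen to reach `CN(C)[C@@H:8]1[CH2:9][N:1](C)[C@H:2](C#N)[CH2:6]1`? C2-C6 forms and C9-C8 forms, so a ring of five atoms closes, and C6-C8 and N1-C2 each drop to a single bond. The transition state has the exo shape.

Now you ask: how high is the barrier? And I ask back: in which kind of energy, and counted from where? One convention to begin with: what follows is electronic energy at ωB97M-V/def2-TZVP on geometries from B3LYP-D3(BJ)/def2-SVP in the gas phase wherever nothing else is named, with each barrier counted from the separated molecules. For this saddle point the calculation finds a barrier in electronic energy above the separated molecules at ωB97M-V/def2-TZVP//B3LYP-D3(BJ)/def2-SVP in the gas phase that comes to 8.3 kcal/mol.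

Walk through the kinds of energy with me. With the vibrations at rest taken in, you get a barrier in electronic energy with zero-point energy above the separated molecules at ωB97M-V/def2-TZVP//B3LYP-D3(BJ)/def2-SVP in the gas phase that comes to 10.0 kcal/mol. The next kind is a barrier in enthalpy above the separated molecules at ωB97M-V/def2-TZVP//B3LYP-D3(BJ)/def2-SVP in the gas phase that comes to 9.1 kcal/mol. What does free energy do? On the geometry level, going from electronic energy to free energy (harmonic, 1 atm) at B3LYP-D3(BJ)/def2-SVP in the gas phase raises the barrier, counted from the separated molecules, by 15.8 kcal/mol. The same saddle point then shows a barrier in free energy (harmonic, 1 atm) above the separated molecules at ωB97M-V/def2-TZVP//B3LYP-D3(BJ)/def2-SVP in the gas phase that comes to 24.1 kcal/mol.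

What about the softest vibrations? The treatment after Grimme places the entropy of every vibration between that of a harmonic oscillator and that of a free rotor, moving toward the rotor as the vibration gets softer, while zero-point energy and enthalpy remain harmonic. Treated this way, the step has a barrier in free energy (low modes after Grimme, 1 atm) above the separated molecules at ωB97M-V/def2-TZVP//B3LYP-D3(BJ)/def2-SVP in the gas phase that comes to 23.9 kcal/mol. Then change the standard state, and the harmonic count becomes a barrier in free energy (harmonic, 1 M) above the separated molecules at ωB97M-V/def2-TZVP//B3LYP-D3(BJ)/def2-SVP in the gas phase that comes to 22.2 kcal/mol. With both changes in place you read a barrier in free energy (low modes after Grimme, 1 M) above the separated molecules at ωB97M-V/def2-TZVP//B3LYP-D3(BJ)/def2-SVP in the gas phase that comes to 22.0 kcal/mol.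

Now the second question: from where do you count? With the other starting point the computed value is a barrier in electronic energy above the complex of the two partners at ωB97M-V/def2-TZVP//B3LYP-D3(BJ)/def2-SVP in the gas phase that comes to 16.6 kcal/mol. In free energy the same zero gives a barrier in free energy (harmonic, 1 M) above the complex of the two partners at ωB97M-V/def2-TZVP//B3LYP-D3(BJ)/def2-SVP in the gas phase that comes to 19.3 kcal/mol. How far apart do the two zeros lie on the geometry level? There, counted from the complex of the two partners the barrier in electronic energy at B3LYP-D3(BJ)/def2-SVP in the gas phase is 10.4 kcal/mol higher than counted from the separated molecules. Keep basis-set superposition in mind: with a double-zeta basis, partners that sit close use each other's basis functions, so the complex and the saddle point both come out a few kcal/mol too low relative to the separated molecules.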